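We have two ketenes on the board, `C[CH:6]=[C:7]=O` and `O=[C:7]=[CH:6]F`, and one aldehyde, `CC(C)(C)[CH:3]=[O:2]`, with a tert-butyl group on its carbonyl carbon C3 and its carbonyl oxygen labelled O2. In each ketene, C7 is the central carbon and C6 is the terminal carbon. C6 bears one hydrogen and the group we vary: a methyl group in the methyl member, a fluorine in the fluoro member. The varied group sits on an atom that gains a bond. We draw C6-C3 forming and C7-O2 forming. The product is a four-membered ring, `C[C@H]1C(=O)O[C@H]1C(C)(C)C` for the methyl member and `CC(C)(C)[C@H]1OC(=O)[C@H]1F` for the fluoro member.

The forecaster reasoned that the aldehyde oxygen O2 would attack C7. It expected the fluorine to withdraw electron density inductively and to lower the empty orbital at C7, which would ease that attack. It thought the fluorine would also stabilize negative character developing at C6. It expected a methyl group to do the opposite: to donate electron density, to raise that acceptor orbital and to leave C6 less able to carry negative charge. It thought the methyl group would add a small penalty against the tert-butyl group across the forming C6-C3 bond. It judged that the fluoroketene would be somewhat less stabilized as a reactant. The forecaster concluded that the fluoro member should have the lower barrier, and it guessed at the size of the gap.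

What follows is electronic energy at ωB97M-V/def2-TZVP on geometries from B3LYP-D3(BJ)/def2-SVP in the gas phase wherever nothing else is named, with each barrier counted from the separated molecules. On the barriers, the blind forecast that the fluoro member would have the lower barrier holds: the barrier in electronic energy above the separated molecules at ωB97M-V/def2-TZVP//B3LYP-D3(BJ)/def2-SVP in the gas phase for the methyl member, 24.3 kcal/mol, is higher than that for the fluoro member, 13.1 kcal/mol. Now the gap. The blind forecast of 3.5 kcal/mol for the gap by which the fluoro member would lie below the other, both barriers taken in electronic energy above the separated molecules at ωB97M-V/def2-TZVP//B3LYP-D3(BJ)/def2-SVP in the gas phase, came out 7.7 kcal/mol too small. In the calculation, the barrier in electronic energy above the separated molecules at ωB97M-V/def2-TZVP//B3LYP-D3(BJ)/def2-SVP in the gas phase of the methyl member lies 11.2 kcal/mol above that of the fluoro member.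

Let us now go to the two transition states. Bond orders are Wiberg bond orders in the IAO basis, at B3LYP-D3(BJ)/def2-SVP. The transition state is early in both members. The varied group stands on C6. The bond we ask about next is C6-C3. The share of its change in bond order that C6-C3 has made at the transition state of the methyl member, 31%, is larger than that at the transition state of the fluoro member, 25%. We turn to C7-O2, at the central carbon. C7-O2 has covered 33% of the way to its product bond order at the transition state of the fluoro member, and C7-O2 has covered 38% of the way to its product bond order at the transition state of the methyl member. Taking the two forming bonds as a pair, the mean share of their change in bond order that the two forming bonds have made at the transition state of the fluoro member, 29%, is smaller than that at the transition state of the methyl member, 35%.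

How evenly do the two bonds change? The synchronicity at the transition state of the fluoro member, 0.87, and that at the transition state of the methyl member, 0.90, are about the same.

Where does each step end? The reaction energy in electronic energy between the separate, relaxed molecules of the two sides at ωB97M-V/def2-TZVP//B3LYP-D3(BJ)/def2-SVP in the gas phase for the fluoro member, -44.9 kcal/mol, is lower than that for the methyl member, -31.3 kcal/mol.

We take one more look at the barriers: the barrier in electronic energy above the separated molecules at B3LYP-D3(BJ)/def2-SVP in the gas phase for the fluoro member, 10.1 kcal/mol, is lower than that for the methyl member, 21.2 kcal/mol.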